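`CC(C)=[C:3]=[O:8].C[C:1](F)=[C:2]=O`

To get from the two starting molecules to the product, C1-C3 forms, C2-O8 forms, C1-C2 drops to a single bond and C3-O8 drops to a single bond. Two bonds are new, and no atom leaves either molecule. The whole change is written `CC(C)=[C:3]=[O:8].C[C:1](F)=[C:2]=O>>CC(C)=[C:3]1[O:8][C:2](=O)[C@@:1]1(C)F`.

One starting molecule is dimethylketene, `CC(C)=[C:3]=[O:8]`. Its chain runs from a carbon carrying two methyl groups to C3 and on to O8, with a double bond on each side of C3. The other is also a ketene, `C[C:1](F)=[C:2]=O`. Its chain runs from C1 to C2 and on to an oxygen with no label, again with a double bond on each side of the central carbon. C1 carries one methyl group and one fluorine, and both of them sit directly on a reacting atom. The two methyl groups of dimethylketene stand one atom away from C3. O8 carries no group, and C2 has its own oxygen as its one further neighbour.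

The product is `CC(C)=[C:3]1[O:8][C:2](=O)[C@@:1]1(C)F`. It holds a four-membered ring. Going round that ring, the atoms are C1, C2, O8 and C3, and from C3 the ring returns to C1. The two methyl groups stay on their carbon, which now lies outside the ring, joined to C3 by a double bond. O8 has become the ring oxygen between C3 and C2. C2 keeps its unlabelled oxygen as a carbonyl group, and with O8 beside it the ring contains an ester link. C1 keeps its methyl group and its fluorine. Its other two neighbours are the ring atoms C2 and C3, which gives four different neighbours, and the product is drawn as one configuration at this stereocentre.

As drawn, this reaction is a [2+2] cycloaddition of two ketenes to a 4-alkylidene beta-lactone (the diketene type); a card of that class is counted over 37 such reactions that we have computed ourselves, each with a path that joins its two ends; all of them pair two disubstituted ketenes. At ωB97M-V/def2-TZVP//B3LYP-D3(BJ)/def2-SVP in the gas phase, all energies are electronic; a barrier counts from the separated molecules. The card's barriers have a median of 16.9 kcal/mol; eight of ten lie between 12.7 kcal/mol and 23.3 kcal/mol. With each member left out in turn, the median of the others misses its barrier by 3.6 kcal/mol on the mean and comes within two kcal/mol for 38% of them. The card's estimate for this reaction, made without it, comes to 17.0 kcal/mol. Computed for this reaction itself, the barrier is 16.3 kcal/mol. This barrier lies inside the span in which eight of ten of the card's barriers lie. The estimate came out 0.7 kcal/mol too high, a miss smaller than the card's mean error of 3.6 kcal/mol. At the saddle point, C1-C3 measures 1.76 Å to 2.11 Å in eight of ten of the card's reactions, 1.99 Å by the card's estimate and 2.03 Å in the calculation; C2-O8 measures 2.18 Å to 2.48 Å in eight of ten of the card's reactions, 2.36 Å by the card's estimate and 2.27 Å in the calculation. As judged by how far its bonds have changed, the saddle point is early.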